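In `[N:4]#[C:2][C@H:1]1CCO1` the reacting carbon C1 is a member of a four-membered ring. Its ring neighbours are the ring oxygen on one side and a methylene group on the other, and it also carries one hydrogen. Outside the ring, C1 holds the cyano group through C2, and C2 is triply bonded to N4. In the product `[C-:2]#[N+:4][C@H:1]1CCO1` the same two-atom unit is attached the other way round, with a formal positive charge on N4 and a formal negative charge on C2.

Which bonds must change? C2-C1 breaks and N4-C1 forms, while the triple bond between C2 and N4 is drawn the same on both sides. The three reacting atoms make up a ring of three atoms at the transition state.

What would one expect from the structures alone? The forecaster pictured the two-atom unit staying whole and pivoting about C1. It reasoned that such a pivot would pass over a single bridged saddle, so the path should run without an intermediate. The forecaster thought that the two bond changes would be tightly coupled in the triangle, with neither preceding the other. The forecaster argued that the side-on hold of the migrating unit on C1 would be weak, so the barrier should be high. It reasoned that the lone pair of the neighbouring oxygen could help C1 in the bridged arrangement, and that the barrier would therefore come out below that of a plain alkyl nitrile. The forecaster held that the product is the less stable isomer, so the saddle was expected to lie past the midpoint.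

Two conventions are needed for the walk along the path. For the energies, unless something else is named, an energy here is an electronic energy at B3LYP-D3(BJ)/def2-SVP in the gas phase, and a barrier is counted from the minimum at the reactant end of the path. For the bonds, the bond orders are of Wiberg's kind, in the IAO basis.

Where do the three atoms stand at the reactant end of the stretch? The thing to look at is the distance from N4 to C1 beside the bond from C2 to C1: 1% into the stretch of the path in which the bonds change, the electronic energy at B3LYP-D3(BJ)/def2-SVP in the gas phase stands at 29.2 kcal/mol above the minimum at the reactant end of the path; N4-C1 is 2.36 Å long (bond order 0.04), C2-C1 is 1.58 Å long (0.93).

How high is the top? The calculation gives a 56.9 kcal/mol barrier in electronic energy above the minimum at the reactant end of the path at B3LYP-D3(BJ)/def2-SVP in the gas phase. On the same geometries the calculation gives a 52.7 kcal/mol barrier in electronic energy above the minimum at the reactant end of the path at ωB97M-V/def2-TZVP//B3LYP-D3(BJ)/def2-SVP in the gas phase. As for the estimate, the blind forecast of 55.0 kcal/mol for the barrier in electronic energy above the minimum at the reactant end of the path at B3LYP-D3(BJ)/def2-SVP in the gas phase came out 1.9 kcal/mol too low, which counts as a hit.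

Where on the stretch does that top lie? According to the calculation, the transition state lies at 40% of the stretch of the path in which the bonds change. On its position, the blind forecast that the transition state would be late does not hold: judged by how far the bond changes have come, the transition state is central.

How do the two bond changes relate in sequence? The calculation finds that C2-C1 reaches half of its change at 33% of the stretch of the path in which the bonds change, and that N4-C1 reaches half of its change at 58% of that stretch. On the sequence, the blind forecast that the two bonds would change together along the path is one that the numbers lean against: they put the breaking of C2-C1 ahead of the forming of N4-C1, though not by enough on every measure for a firm call.

Does anything interrupt the journey between the two ends? On the shape of the path, the forecast that the path would run in one stage holds: the path runs in one stage.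

What remains is the product end, where the same two distances are the thing to look at once more: 99% into the stretch of the path in which the bonds change, the electronic energy at B3LYP-D3(BJ)/def2-SVP in the gas phase stands at 29.0 kcal/mol above the minimum at the reactant end of the path; N4-C1 is 1.48 Å long (bond order 0.90), C2-C1 is 2.36 Å long (0.05).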